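Which bonds change in this boron adduct, and what margin do I keep on its barrier?

Start with what sits on the reacting atoms in the drawing: `C1CC1[CH:4]=[O+:9][BH3-:8]>>C1CC1[CH2:4][O:9][BH2:8]`. The step drawn here, read from left to right, is a hydride shift from boron to carbon in the Lewis adduct of a borane and a carbonyl compound.

Take the left side atom by atom. C4 bears one hydrogen and a cyclopropyl group, and a double bond joins it to O9. The cyclopropyl group is a ring of three carbons. That makes three neighbours for C4: the hydrogen, one ring carbon and O9. O9 has two neighbours, C4 and B8, and carries a formal positive charge. B8 has four neighbours, O9 and three hydrogens, and carries a formal negative charge. One of those three hydrogens is H8, the atom to watch. The carbonyl part of the adduct is the aldehyde with the cyclopropyl group on its carbon, and the borane part is the boron with its three hydrogens, attached through O9. The two formal charges cancel, so the molecule as a whole is neutral.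

Now read the labels across the arrow. The B8-H8 bond breaks. The new H8-C4 bond forms. C4-O9 drops to a single bond. B8-O9 is drawn as a single bond on both sides. H8 is the one atom that changes its partner, and the ring carbons stand in no bond that changes.

On the right, C4 has four neighbours: two hydrogens, the former H8 among them, the ring carbon and O9. B8 has three neighbours, two hydrogens and O9, and neither O9 nor B8 carries a formal charge any more.

B3LYP-D3(BJ)/def2-SVP, gas phase, for energies, geometries and harmonic frequencies alike; in this class one molecule passes through the saddle point, and both barriers count from the reactant at its lowest located minimum. The energy that vibrations keep at absolute zero, the zero-point energy, differs between starting point and saddle point: that difference is added. This reaction's barrier: 16.5 kcal/mol in electronic energy, 15.5 kcal/mol with zero-point energy; the correction is -1.0 kcal/mol. Four in five of 177 counted reactions of the class show a correction from -1.2 kcal/mol to -0.7 kcal/mol, median -0.9 kcal/mol. What to try on a further reaction of the class: take off 0.9 kcal/mol, allow a margin of 0.3 kcal/mol; at least four cases in five stayed inside that. For this reaction the median correction gives 15.6 kcal/mol, the computed barrier 15.5 kcal/mol: a gap of 0.1 kcal/mol, inside the margin.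

How often such an estimate holds was counted on some computed cases of the class; for further cases it may hold less often.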